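Student: How high is the barrier of this step, if one saddle point can be quoted as several different numbers?

Tutor: Start with the drawing: `[CH3:5][OH:3].COC[C:8](C)=[O:4]>>[CH2:5]=[O:3].COC[C@H:8](C)[OH:4]`. C5 carries O3 and H5, and O3 carries H3. C8 is a carbonyl carbon, double-bonded to O4, with a methyl group and a methoxymethyl group on it. H5-C5 breaks and H5-C8 forms. O3-H3 breaks and H3-O4 forms. C5-O3 rises to a double bond, and C8-O4 drops to a single bond.

The step drawn here, read from left to right, is an uncatalysed transfer of two hydrogens from an alcohol to a carbonyl group.

The forecaster reasoned that a hydride would have to leave a weakly activated carbon for a weakly electrophilic one, with no acid, base or metal to help. The forecaster pictured a hydride and a proton moving through one cyclic arrangement, and it expected a large intrinsic cost. It expected formaldehyde to be the least stabilised carbonyl, lacking alkyl groups to donate into its pi system. It reasoned that oxidising methanol should cost more than reducing the ketone regains. It concluded that the step should end uphill.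

Now for numbers. Unless something else is named, an energy here is an electronic energy at ωB97M-V/def2-TZVP on geometries from B3LYP-D3(BJ)/def2-SVP in the gas phase, and a barrier is counted from the separated molecules. For the step drawn, the calculation finds a barrier in electronic energy above the separated molecules at ωB97M-V/def2-TZVP//B3LYP-D3(BJ)/def2-SVP in the gas phase that comes to 31.4 kcal/mol. The blind forecast of 42.0 kcal/mol for the barrier in electronic energy above the separated molecules at ωB97M-V/def2-TZVP//B3LYP-D3(BJ)/def2-SVP in the gas phase lies 10.6 kcal/mol over the calculated value.

Moving on from the bare electronic energy, the next kind brings a barrier in electronic energy with zero-point energy above the separated molecules at ωB97M-V/def2-TZVP//B3LYP-D3(BJ)/def2-SVP in the gas phase that comes to 29.2 kcal/mol. Then comes a barrier in enthalpy above the separated molecules at ωB97M-V/def2-TZVP//B3LYP-D3(BJ)/def2-SVP in the gas phase that comes to 28.0 kcal/mol. Next stands a barrier in free energy (harmonic, 1 atm) above the separated molecules at ωB97M-V/def2-TZVP//B3LYP-D3(BJ)/def2-SVP in the gas phase that comes to 41.4 kcal/mol.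

The treatment of low modes after Grimme gives each vibration an entropy between that of a harmonic oscillator and that of a free rotor, closer to the rotor the softer the vibration, while zero-point energy and enthalpy stay harmonic. That treatment gives a barrier in free energy (low modes after Grimme, 1 atm) above the separated molecules at ωB97M-V/def2-TZVP//B3LYP-D3(BJ)/def2-SVP in the gas phase that comes to 41.5 kcal/mol. A change of standard state brings a barrier in free energy (harmonic, 1 M) above the separated molecules at ωB97M-V/def2-TZVP//B3LYP-D3(BJ)/def2-SVP in the gas phase that comes to 39.5 kcal/mol. Grimme's treatment at that standard state brings a barrier in free energy (low modes after Grimme, 1 M) above the separated molecules at ωB97M-V/def2-TZVP//B3LYP-D3(BJ)/def2-SVP in the gas phase that comes to 39.6 kcal/mol.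

Now keep the geometries and change the level. With the saddle point and the minima on both sides kept as optimised at B3LYP-D3(BJ)/def2-SVP, the barrier in electronic energy above the separated molecules in the gas phase comes to 22.2 kcal/mol at B3LYP-D3(BJ)/def2-SVP, 28.9 kcal/mol at M06-2X/6-31G(d), 30.9 kcal/mol at ωB97X-D/6-311+G(d,p) and 31.4 kcal/mol at ωB97M-V/def2-TZVP. Set against B3LYP-D3(BJ)/def2-SVP, M06-2X/6-31G(d)//B3LYP-D3(BJ)/def2-SVP raises the barrier, counted from the separated molecules, by 6.7 kcal/mol, both in electronic energy in the gas phase. Set against B3LYP-D3(BJ)/def2-SVP, ωB97X-D/6-311+G(d,p)//B3LYP-D3(BJ)/def2-SVP raises the barrier, counted from the separated molecules, by 8.7 kcal/mol, both in electronic energy in the gas phase.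

Continuum solvent comes last, with two models in each of two media. To begin, going from the gas phase to a conductor-like polarizable continuum model of acetonitrile at B3LYP-D3(BJ)/def2-SVP, in electronic energy, raises the barrier, counted from the separated molecules, by 2.5 kcal/mol. Next, going from the gas phase to the SMD (solvation model based on density) continuum model of acetonitrile at B3LYP-D3(BJ)/def2-SVP, in electronic energy, raises the barrier, counted from the separated molecules, by 1.7 kcal/mol. For the second medium, going from the gas phase to a conductor-like polarizable continuum model of toluene at B3LYP-D3(BJ)/def2-SVP, in electronic energy, raises the barrier, counted from the separated molecules, by 1.5 kcal/mol. To close the solvents, going from the gas phase to the SMD (solvation model based on density) continuum model of toluene at B3LYP-D3(BJ)/def2-SVP, in electronic energy, moves the barrier, counted from the separated molecules, by 1.0 kcal/mol, which counts as about the same.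

Where does the step lead? The path ends with a 9.3 kcal/mol reaction energy in electronic energy between the minima at the two ends of the path at ωB97M-V/def2-TZVP//B3LYP-D3(BJ)/def2-SVP in the gas phase. The geometry's own level gives a 10.7 kcal/mol reaction energy in electronic energy between the minima at the two ends of the path at B3LYP-D3(BJ)/def2-SVP in the gas phase. Separating the molecules leaves a 5.4 kcal/mol reaction energy in electronic energy between the separate, relaxed molecules of the two sides at ωB97M-V/def2-TZVP//B3LYP-D3(BJ)/def2-SVP in the gas phase. The blind forecast of 8.0 kcal/mol for the reaction energy in electronic energy between the separate, relaxed molecules of the two sides at ωB97M-V/def2-TZVP//B3LYP-D3(BJ)/def2-SVP in the gas phase lies 2.6 kcal/mol over the calculated value.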